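Which bonds have to be made and broken, and between which labelled atoms, can be read off the reaction as drawn: `COC(=O)[C:6]#[N+:8][N-:1]C.CO[C:2](C)=[CH2:4]>>COC(=O)[C:6]1=[N:8][N:1](C)[CH2:4][C@:2]1(C)OC`.

The step drawn here, read from left to right, is a 1,3-dipolar cycloaddition of a nitrile imine to an alkene.

What does the nitrile imine carry? C6 bears the methyl ester group and is triple-bonded to N8, which is drawn with a positive charge. N8 is joined to N1, which is drawn with a negative charge and carries a methyl group.

What does the alkene carry? C4 is a methylene end, double-bonded to C2, and C2 bears a methoxy group and a methyl group.

Which bonds change? Two bonds form: C6-C2 and N1-C4. No bond breaks as drawn. C2-C4 drops to a single bond, and C6-N8, triple in the nitrile imine, is drawn double in the product.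

What does the product look like? Its ring has five atoms, and it carries no formal charges. C2 is a stereocentre, drawn as one configuration.

The geometries are those optimised in the gas phase, and a solvent model enters by single-point energies on them; all barriers rest on electronic energies from B3LYP-D3(BJ)/def2-SVP; barriers are heights above the separated molecules.

In the gas phase this step's barrier is 8.7 kcal/mol; in a conductor-like polarizable continuum model of toluene it is 9.5 kcal/mol, and the shift is +0.8 kcal/mol.

Looking at all 217 counted steps of this class, the barrier shifts by a median of +1.2 kcal/mol, in eight of ten steps by +0.8 kcal/mol to +1.7 kcal/mol; this step, itself counted, lies at the lower edge of that span.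

Should a further step of the class come up, the class's rule gives that step's barrier in the conductor-like model of toluene as the one in the gas phase plus 1.2 kcal/mol; the margin on that is 0.5 kcal/mol, the farthest that the span runs from its median; such a margin leaves the continuum model's own error aside.

With this step's own numbers the rule reads 8.7 kcal/mol plus 1.2 kcal/mol, or 9.9 kcal/mol; computed in the conductor-like model of toluene, the barrier is 9.5 kcal/mol, so that 0.4 kcal/mol lies between the two, inside the margin; the barrier in the gas phase, left as it is, lies 0.8 kcal/mol from the value computed in the conductor-like model of toluene.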